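Here is today's case on the board, and you read it from left to right: `C[N+:5](=[CH2:1])[N-:4]C(=O)c1ccccc1.FC(F)[C:2]#[CH:7]>>C[N:5]1[CH2:1][C:2](C(F)F)=[CH:7][N:4]1C(=O)c1ccccc1`.

The forecaster thought that the substituents would decide how the two ends of this pair come together. So look at what the drawing gives you. The step drawn here, read from left to right, is a 1,3-dipolar cycloaddition of an azomethine imine to an alkyne. Partner A is `[CH2:1]=[N+:5](C)[N-:4]C(=O)c1ccccc1`, which bears C1, N4 and N5, and partner B is `[CH:7]#[C:2]C(F)F`, which bears C2 and C7. The methylene end C1 is double-bonded to N5, which carries a methyl group and the formal plus charge. N4 carries the formal minus charge and a benzoyl group. On the other side, C2 bears the difluoromethyl group and C7 is the terminal carbon of the triple bond.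

Which bonds must form? C1 bonds to C2, and N4 bonds to C7. C1-N5 drops to a single bond, and C2-C7 is drawn triple on the left and double on the right. The product as drawn holds a five-membered ring.

What should the benzoyl group do? The forecaster reasoned that it would draw the lone pair of N4 into the carbonyl and leave N4 a weaker nucleophile. It reasoned, mistakenly, that C1 would then be the stronger nucleophilic end of partner A; in an azomethine imine that end is the terminal nitrogen, N4. The forecaster argued that the two fluorines of partner B would polarise the triple bond and make C2 the electron-deficient carbon, which is probably mistaken, as a difluoromethyl group tends to make the far carbon, C7, the electrophilic one. The forecaster concluded that C1-C2 should be the shorter contact at the transition state and that N4-C7 should be the longer one.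

How high should the climb be? The forecaster judged that the benzoyl group would weaken partner A as a donor. It reasoned that partner B would be only weakly activated, so the match between them should be less than ideal. And where on the path should the transition state lie? The forecaster expected a strongly exothermic step because two strong sigma bonds would replace two pi bonds, so the transition state should come early.

Now you leave the structures and open the calculation, beginning with the geometry. The optimised saddle structure has a C1-C2 distance of 2.23 Å at the transition state. The forecast of 2.28 Å for C1-C2 is 0.05 Å longer than the calculated value and counts as a hit. Turn to the second new bond and you find an N4-C7 distance of 2.33 Å. The forecast of 2.40 Å for N4-C7 is 0.07 Å longer than the calculated value and counts as a hit. For scale, the path ends at a C1-C2 distance of 1.50 Å at the product end of the path and an N4-C7 distance of 1.39 Å.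

Next come the energies, and one convention covers them: unless the sentence names something else, read every energy as electronic energy at ωB97M-V/def2-TZVP on geometries from B3LYP-D3(BJ)/def2-SVP in the gas phase and every barrier as measured from the complex of the two partners. Which pair of frontier orbitals lies closer? The gap from the HOMO of partner A to the LUMO of partner B at B3LYP-D3(BJ)/def2-SVP, 6.2 eV, is smaller than the gap from the HOMO of partner B to the LUMO of partner A at B3LYP-D3(BJ)/def2-SVP, 6.7 eV. What does it cost to bend the two molecules into shape? The electronic distortion energy of partner A at B3LYP-D3(BJ)/def2-SVP in the gas phase, 11.8 kcal/mol, is larger than that of partner B, 9.4 kcal/mol. Once bent, they meet with an electronic interaction energy of -19.0 kcal/mol between the two distorted partners at the transition state at B3LYP-D3(BJ)/def2-SVP in the gas phase. The 11.8 kcal/mol of electronic energy to distort partner A, the 9.4 kcal/mol of electronic energy to distort partner B and the electronic interaction energy of -19.0 kcal/mol between them add up to the barrier of 2.2 kcal/mol in electronic energy above the separated molecules at B3LYP-D3(BJ)/def2-SVP in the gas phase. The height you came for is a 12.8 kcal/mol barrier at ωB97M-V/def2-TZVP//B3LYP-D3(BJ)/def2-SVP in the gas phase, in electronic energy, above the complex of the two partners. The blind forecast of 18.0 kcal/mol for the barrier in electronic energy above the complex of the two partners at ωB97M-V/def2-TZVP//B3LYP-D3(BJ)/def2-SVP in the gas phase lies 5.2 kcal/mol over the calculated value. Over the whole step the calculation has a reaction energy of -56.8 kcal/mol at ωB97M-V/def2-TZVP//B3LYP-D3(BJ)/def2-SVP in the gas phase, in electronic energy, between the minima at the two ends of the path.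

Last question: how far have the bonds come at the saddle point? You need one more convention for that: the charges are IAO charges and the bond orders are of Wiberg's kind, in the IAO basis, at B3LYP-D3(BJ)/def2-SVP. The two new bonds show a bond order of 0.30 for C1-C2 at the transition state and a bond order of 0.24 for N4-C7. The two bonds already present in the partners show a bond order of 1.42 for C1-N5 and a bond order of 2.53 for C2-C7. C1-C2 has covered 29% of the way to its product bond order, and N4-C7 has covered 21% of the way to its product bond order. What about the charge between the molecules? Partner A has given up 0.09 e of charge at the transition state, and partner B has taken up 0.09 e of charge at the transition state. On average the two forming bonds stand at 25% of their change in bond order at the transition state. The blind forecast that the transition state would be early holds: this is an early transition state.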